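The question is what barriers the four paths between `COc1ccoc1` and `COC(=O)OCC=O` have, and what goes with those barriers at the transition state.

With labels, the ring molecule is `CO[c:6]1[cH:7][cH:9]o[cH:2]1`. A methoxy group sits on C6. C2 stands next to C6 and next to the ring oxygen, while C9 stands next to the ring oxygen and next to C7, which bears a hydrogen. The open-chain molecule is `COC(=O)OC[CH:1]=[O:4]`. Its C1 carries one hydrogen, the double bond to O4 and a methylene arm that ends in the methyl carbonate group.

The fork lies in which ring carbon meets C1. The meta paths run `CO[c:6]1[cH:7][cH:9]o[cH:2]1.COC(=O)OC[CH:1]=[O:4]>>COC(=O)OC[C@@H:1]1[C@@H:2]2O[C@@H:9]([CH:7]=[C:6]2OC)[O:4]1`: C2-C1 and C9-O4 form. The para paths run `CO[c:6]1[cH:7][cH:9]o[cH:2]1.COC(=O)OC[CH:1]=[O:4]>>COC(=O)OC[C@@H:1]1[C@@H:9]2O[C@@H:2]([C:6](OC)=[CH:7]2)[O:4]1`: C9-C1 and C2-O4 form. On all of them C1-O4 drops to a single bond, C2-C6 and C7-C9 drop to single bonds, and C6-C7 rises to a double bond. Each pairing comes in an endo and an exo form, which gives four paths from the same two molecules.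

The forecaster reasoned that the methoxy group on C6 would push electron density onto C2. It reasoned that C2 would then be the nucleophilic carbon and would pair with the electrophilic C1. The forecaster expected that positive charge on the C9-C7-C6 fragment would be stabilized by the ring oxygen and the methoxy group in the meta paths. In the para paths charge should develop on the C2-C6-C7 fragment, where the methoxy group could not help. The forecaster expected that the para barriers would lie clearly above the meta barriers. The forecaster argued that the arm on C1 would gain favourable contact with the ring in the endo arrangement. The forecaster expected that endo would lie below exo within each pairing, and that this gap would be smaller than the gap between the pairings.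

What follows is electronic energy at ωB97M-V/def2-TZVP on geometries from B3LYP-D3(BJ)/def2-SVP in the gas phase, with each barrier counted from the separated molecules, wherever nothing else is named. The blind forecast that the barriers would rise in the order the endo meta path, the exo meta path, the endo para path and the exo para path holds as far as the calculation tells them apart: in rising order of the barrier in electronic energy above the separated molecules at ωB97M-V/def2-TZVP//B3LYP-D3(BJ)/def2-SVP in the gas phase: the endo meta path, 14.6 kcal/mol; the exo meta path, 16.2 kcal/mol; the endo para path, 21.6 kcal/mol, and the exo para path, 22.0 kcal/mol, about the same.

Within the meta pairing, the barrier in electronic energy above the separated molecules at ωB97M-V/def2-TZVP//B3LYP-D3(BJ)/def2-SVP in the gas phase of the endo meta path lies 1.6 kcal/mol below that of the exo meta path. The endo meta path is favoured over the exo meta path, of the paths computed. Within the endo pair, the barrier in electronic energy above the separated molecules at ωB97M-V/def2-TZVP//B3LYP-D3(BJ)/def2-SVP in the gas phase of the endo meta path lies 7.0 kcal/mol below that of the endo para path. On the product side, in rising order of the reaction energy in electronic energy between the separate, relaxed molecules of the two sides at ωB97M-V/def2-TZVP//B3LYP-D3(BJ)/def2-SVP in the gas phase: the endo meta path, -7.4 kcal/mol, and the exo meta path, -7.2 kcal/mol, and the exo para path, -6.7 kcal/mol, about the same; the endo para path, -5.0 kcal/mol.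

At each transition state the reacting atoms form a ring of six atoms. Charges are IAO charges and bond orders are Wiberg bond orders in the IAO basis, at B3LYP-D3(BJ)/def2-SVP. How far have the two new bonds come? The meta paths show lengths of 1.81 Å for C2-C1 and 2.12 Å for C9-O4 at the transition state of the exo meta path and lengths of 1.77 Å for C2-C1 and 2.13 Å for C9-O4 at the transition state of the endo meta path. The para paths show lengths of 1.86 Å for C9-C1 and 2.05 Å for C2-O4 at the transition state of the endo para path and lengths of 1.85 Å for C9-C1 and 2.05 Å for C2-O4 at the transition state of the exo para path. C2-C1 is further along than C9-O4 at the transition state of the exo meta path, and C2-C1 is further along than C9-O4 at the transition state of the endo meta path. At the transition state of the endo para path, C2-O4 is less advanced than C9-C1, and C9-C1 is further along than C2-O4 at the transition state of the exo para path. The transition state is central in all four paths.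

The next atom to look at is O4. For the meta paths the calculation finds a charge of -0.54 e on O4 at the transition state of the exo meta path and a charge of -0.56 e on O4 at the transition state of the endo meta path. For the para paths it has a charge of -0.51 e on O4 at the transition state of the endo para path and a charge of -0.51 e on O4 at the transition state of the exo para path. Does the charge on O4 at the transition state go along with the barrier?

Among the four paths, in every pair that differs in both, the lower barrier in electronic energy above the separated molecules at ωB97M-V/def2-TZVP//B3LYP-D3(BJ)/def2-SVP in the gas phase goes with the more negative charge on O4 at the transition state; in one further pair the barrier differs though that charge does not.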